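Look at the reactant `[H]/N=C\[N:2](N)[CH2:4][CH3:9]` with me and start from what hangs on the reacting atoms. N2 carries three groups: an amino group, the carbon of an imine unit, and an ethyl group. The ethyl group begins at C4, and C4 bears the hydrogen H4 and the methyl carbon C9. Now look at the products, `[H]/N=C\[N+:2](N)=[C-:4]\[H]` and `[CH4:9]`. What has to happen? C4-C9 breaks, C4-H4 breaks, and C9-H4 forms, so the methyl group leaves with a hydrogen from the carbon it was attached to. The drawn product shows a formal negative charge on C4 and a formal positive charge on N2, and C4-N2 rises to a double bond. The three atoms C4, H4 and C9 make up a ring of three atoms at the transition state.

What would you say from the structures alone? A forecaster who saw only the structures tried it. The forecaster reasoned that this step is the reverse of a very easy insertion, so the step should cost a great deal of energy and the barrier should lie close to that cost. It reasoned that the neighbouring nitrogen would ease the burden on C4, but it expected the product fragment to remain an uncomfortable species. The forecaster concluded that the transition state should therefore be late. On the sequence, the forecaster argued that C4-C9 would loosen before C9-H4 forms, with the methyl group expected to swing over to H4 afterwards. The forecaster pictured the path in two stages, a cleavage of the carbon skeleton that would be followed by the hydrogen transfer.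

Now walk along the path. Two conventions before any number: bond orders are Wiberg bond orders in the IAO basis, and the level is B3LYP-D3(BJ)/def2-SVP in the gas phase and the energies are given in electronic energy, unless something else is named; a barrier is counted from the minimum at the reactant end of the path.

Where do the three atoms stand on the way up? Watch the distance between the methyl carbon and H4, and keep an eye on the two bonds at C4: 26% into the stretch of the path in which the bonds change, the electronic energy at B3LYP-D3(BJ)/def2-SVP in the gas phase stands at 75.4 kcal/mol above the minimum at the reactant end of the path; C9-H4 is 1.66 Å long (bond order 0.13), C4-H4 is 1.13 Å long (0.81), C4-C9 is 2.24 Å long (0.69).

How high is the top? The calculation gives a barrier in electronic energy above the minimum at the reactant end of the path at B3LYP-D3(BJ)/def2-SVP in the gas phase that comes to 79.3 kcal/mol. Right beside it, the calculation gives a barrier in electronic energy above the minimum at the reactant end of the path at ωB97M-V/def2-TZVP//B3LYP-D3(BJ)/def2-SVP in the gas phase that comes to 83.1 kcal/mol. On the height: the blind forecast of 78.0 kcal/mol for the barrier in electronic energy above the minimum at the reactant end of the path at B3LYP-D3(BJ)/def2-SVP in the gas phase came out 1.3 kcal/mol too low, which counts as a hit.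

Where along the path is that top? In the calculation, the transition state comes at 35% of the stretch of the path in which the bonds change. On the position: the blind forecast that the transition state would be late does not hold: judged by how far the bond changes have come, the transition state is early.

Do the bonds change one after the other? For the carbon skeleton, C4-C9 is half changed at 36% of the stretch of the path in which the bonds change, and for the new bond of the methane, C9-H4 is half changed at 41% of that stretch. On the sequence: the blind forecast that C4-C9 would change before C9-H4 along the path has the numbers leaning in its favour: they put C4-C9 ahead, though not by enough on every measure for a firm call. On the shape of the path: the forecast that the path would run in two stages does not hold: the path runs in one stage.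

What is left to look at? Go to the product end and check the same three distances once again, now with methane sitting next to the remaining fragment: 100% into the stretch of the path in which the bonds change, the electronic energy at B3LYP-D3(BJ)/def2-SVP in the gas phase stands at 60.3 kcal/mol above the minimum at the reactant end of the path; C9-H4 is 1.10 Å long (bond order 0.92), C4-H4 is 2.03 Å long (0.05), C4-C9 is 2.85 Å long (0.05). At this level, the top lies further above the product end than the forecast of a barrier close to the step's cost suggested.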